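Two bonds have to be made in `Fc1cccc([C:2]#[N+:8][O-:4])c1.CS[C:3]#[C:7]C>>CS[c:3]1[o:4][n:8][c:2](-c2cccc(F)c2)[c:7]1C`: C2-C7 and O4-C3. The drawing loses no connection between atoms, and the list of bonds to be broken stays empty. C2 is the carbon of the nitrile oxide that carries the fluorinated phenyl ring, and O4 is the oxygen at the other end of that unit. On the alkyne, C7 carries the methyl group and C3 carries the methylthio group. The sulfur-bearing carbon C3 thus becomes bonded to oxygen, and the methyl-bearing carbon C7 becomes bonded to the aryl-bearing carbon C2. Drawn triple in the reactants, C2-N8 and C7-C3 both stand in a ring of five atoms in the product, and N8-O4 stands in that ring as well.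

The step drawn here, read from left to right, is a 1,3-dipolar cycloaddition of a nitrile oxide to an alkyne.

At the saddle point the reacting atoms form a ring of five atoms. That saddle point and the minima on both sides were optimised at B3LYP-D3(BJ)/def2-SVP in the gas phase, and the remaining two levels are single points on those structures. Two questions are open. What does going from the level of the optimisation to each of the others do to the barrier of this step? And what height does the barrier have at each level?

In this discussion, energies are given in electronic energy at B3LYP-D3(BJ)/def2-SVP in the gas phase and a barrier is counted from the separated molecules, unless something else is named. The shifts come level by level. Going from B3LYP-D3(BJ)/def2-SVP to M06-2X/def2-TZVP//B3LYP-D3(BJ)/def2-SVP, in electronic energy in the gas phase, raises the barrier, counted from the separated molecules, by 8.2 kcal/mol. For the remaining level, going from B3LYP-D3(BJ)/def2-SVP to PBE0-D3(BJ)/def2-SVP//B3LYP-D3(BJ)/def2-SVP, in electronic energy in the gas phase, moves the barrier, counted from the separated molecules, by 0.8 kcal/mol: the two values count as about the same.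

Now the heights for this one saddle point: keeping the structures of the saddle point and of the minima on both sides as B3LYP-D3(BJ)/def2-SVP gave them, the barrier in electronic energy above the separated molecules in the gas phase is 12.0 kcal/mol at B3LYP-D3(BJ)/def2-SVP, 20.2 kcal/mol at M06-2X/def2-TZVP and 12.8 kcal/mol at PBE0-D3(BJ)/def2-SVP.

What remains is the energy of the whole step, from the two reactants to the ring product. The calculation arrives at a -78.2 kcal/mol reaction energy at B3LYP-D3(BJ)/def2-SVP in the gas phase, in electronic energy, between the separate, relaxed molecules of the two sides. Next comes a -76.7 kcal/mol reaction energy at M06-2X/def2-TZVP//B3LYP-D3(BJ)/def2-SVP in the gas phase, in electronic energy, between the separate, relaxed molecules of the two sides. Beside it stands a -85.4 kcal/mol reaction energy at PBE0-D3(BJ)/def2-SVP//B3LYP-D3(BJ)/def2-SVP in the gas phase, in electronic energy, between the separate, relaxed molecules of the two sides.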